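`[H]/[N:3]=[C:6](\C)[C:9](C)([C:8]#C)[OH:7]`

Look at the two neighbouring carbons in this reaction, C6 and C9, and at what each one carries as drawn: `[H]/[N:3]=[C:6](\C)[C:9](C)([C:8]#C)[OH:7]>>C#[C:8][C:6](C)([NH2:3])[C:9](C)=[O:7]`. Steps of two public data sets, computed anew, with the same pattern of forming, breaking and order-changing bonds between the same elements make up its class. What do you see on C6? It is the carbon of an imine: it bears a methyl group and a double bond to N3, and N3 carries one hydrogen of its own. And on C9? This carbon has four single bonds: to C6, to a methyl group, to a hydroxyl group through O7, and to an ethynyl group through C8. The hydroxyl hydrogen is H7. You are looking, then, at an imine carbon joined directly to a tertiary alcohol carbon that also holds an alkyne.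

Which bonds must change? Start with the carbon skeleton. The ethynyl group is bonded to C9 through C8 in the reactant and to C6 in the product, so C9-C8 breaks and C6-C8 forms. Now take the hydrogen. H7 is bonded to O7 on the left and to N3 on the right, so O7-H7 breaks and N3-H7 forms. Two further bonds change their order: C9-O7 rises to a double bond, and C6-N3 drops to a single bond. What shape do the reacting atoms take? At the saddle point they form a ring of six atoms. The two methyl groups stay on their carbons, the triple bond stands in both structures, and the hydrogen already on N3 stays there. And what is new in the product, `C#[C:8][C:6](C)([NH2:3])[C:9](C)=[O:7]`? C6 bears the ethynyl group beside its methyl and an amino group, and C9 is the carbonyl carbon of an acetyl group.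

The geometries come from B3LYP-D3(BJ)/def2-SVP; the barriers, electronic energies in the gas phase, count from the minimum at the reactant end of the path. At M06-2X/def2-TZVP this step's barrier is 40.8 kcal/mol, at ωB97M-V/def2-TZVP 40.1 kcal/mol: a move by -0.7 kcal/mol. Of its class 31 steps are computed alike: for them that move has a median of -0.4 kcal/mol, and eight of ten lie between -1.3 kcal/mol and +0.8 kcal/mol: this step lies inside that span. A small median move, -0.4 kcal/mol: what counts on a next step of this class computed alike is the allowance, 1.2 kcal/mol around the barrier at M06-2X/def2-TZVP with the median added: it held in eight of ten or more of these steps. For this step the sum is 40.4 kcal/mol and the barrier at ωB97M-V/def2-TZVP 40.1 kcal/mol: 0.3 kcal/mol apart, within the allowance; with nothing added the two barriers lie 0.7 kcal/mol apart; this step is itself among the 31 steps counted.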